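`C[C:10]#[N+:3][CH-:7]/[CH:1]=[C:5](/Oc1ccccc1)[CH3:6]`

A: H6-C10 has to form and H6-C6 has to break; the reaction as drawn is `C[C:10]#[N+:3][CH-:7]/[CH:1]=[C:5](/Oc1ccccc1)[CH3:6]>>C/[CH:10]=[N:3]/[CH:7]=[CH:1]\[C:5](Oc1ccccc1)=[CH2:6]`.

B: Name the step.

A: The step drawn here, read from left to right, is a [1,6] shift of hydrogen from a methyl group, cis to the dipole on the far carbon of the vinyl group, to the nitrile carbon of a C-vinyl nitrile ylide, giving a 2-azatriene.

B: Walk me along the atoms between the two carbons that trade H6.

A: C6 is the methyl carbon on C5, and C5 also carries the phenoxy group through its oxygen. C5 is double-bonded to C1, C1 is joined to C7, and C7 bears the formal negative charge. C7 is bonded to N3, which bears the formal positive charge, and N3 is triply bonded to C10. C10 carries the other methyl group, which stands unchanged on both sides.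

B: What else differs between the two drawings?

A: C6-C5 rises to a double bond, and so does C1-C7. C5-C1 drops to a single bond, and N3-C10 drops from a triple to a double bond. The formal charges on N3 and C7 are gone on the right. C6 holds three hydrogens on the left and two on the right, while C10 holds none on the left and one on the right.

B: So a single hydrogen passes from C6 to C10, and the chain through C5, C1, C7 and N3 is redrawn around it. Which conventions do we use for the numbers?

A: From here on, unless the sentence names something else, read every energy as electronic energy at B3LYP-D3(BJ)/def2-SVP in the gas phase and every barrier as measured from the minimum at the reactant end of the path. The bond orders are of Wiberg's kind, in the IAO basis and the charges are IAO charges.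

B: Which atoms do we watch along the path?

A: H6, with C6 on one side and C10 on the other.

B: Where does H6 stand between C6 and C10 partway along the path?

A: At 51% of the stretch of the path in which the bonds change, the electronic energy at B3LYP-D3(BJ)/def2-SVP in the gas phase is 8.5 kcal/mol above the minimum at the reactant end of the path, with H6-C10 at 1.69 Å (bond order 0.18), H6-C6 at 1.16 Å (0.76).

B: Where does the transition state lie?

A: The transition state is reached at 64% of the stretch of the path in which the bonds change.

B: How high is it?

A: The calculation finds a barrier that comes to 10.4 kcal/mol above the minimum at the reactant end of the path, in electronic energy at B3LYP-D3(BJ)/def2-SVP in the gas phase. Beside it stands a barrier that comes to 13.2 kcal/mol above the minimum at the reactant end of the path, in electronic energy at ωB97M-V/def2-TZVP//B3LYP-D3(BJ)/def2-SVP in the gas phase.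

B: How far have H6-C10 and H6-C6 changed at that saddle point?

A: At the transition state the two forming and breaking bonds stand, on average, at 42% of their change in bond order; under 40% counts as early and over 60% as late, so it is central; the per cent of the stretch measures something else, the place on the way. Along the path the bonds change in one stage.

B: Where has H6 got to, past the transition state?

A: At 99% of the stretch of the path in which the bonds change, the electronic energy at B3LYP-D3(BJ)/def2-SVP in the gas phase is 6.3 kcal/mol below the minimum at the reactant end of the path, with H6-C10 at 1.10 Å (bond order 0.87), H6-C6 at 2.00 Å (0.05). The path goes on beyond the point at 99% of that stretch: the energy there is still 12.6 kcal/mol above the minimum at the product end of the path. The calculation gives a reaction energy of -18.9 kcal/mol between the minima at the two ends of the path, in electronic energy at B3LYP-D3(BJ)/def2-SVP in the gas phase.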